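`C[C:3]1=[CH:2][CH2:6][N:4]=[N:7][CH2:8]1`

Student: How high is the barrier for the step below, and how far does the number differ from level to level?

Tutor: Start with the six-membered ring as drawn and what sits on it. The methyl group is on C3, and C3 is double-bonded to C2, which carries one hydrogen. C6 and C8 are methylene carbons. C6 is bonded to C2 and N4, C8 is bonded to C3 and N7, and N4 and N7 are joined by a double bond. The methyl group therefore stands one atom away from the nitrogen on that side, with C8 between them.

The reaction as drawn is `C[C:3]1=[CH:2][CH2:6][N:4]=[N:7][CH2:8]1>>C[C:3]([CH:2]=[CH2:6])=[CH2:8].[N:4]#[N:7]`. Reading across it, C6-N4 and C8-N7 break, C6-C2 and C3-C8 rise to double bonds, and C2-C3 drops to a single bond. N4 and N7 leave as a molecule with a triple bond.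

As drawn, from left to right, this step is a retro-Diels-Alder loss of dinitrogen from a 3,6-dihydropyridazine to a diene.

Two questions are open. How high is the saddle point of this step, and what is the energy of the step as a whole? And what do other levels give for the same saddle point? The saddle point and the minima on both sides were optimised at B3LYP-D3(BJ)/def2-SVP, and the other levels here are single points on those geometries.

Unless something else is named, an energy here is an electronic energy at B3LYP-D3(BJ)/def2-SVP in the gas phase, and a barrier is counted from the reactant at its lowest located minimum. For this step the calculation finds a barrier in electronic energy above the reactant at its lowest located minimum at B3LYP-D3(BJ)/def2-SVP in the gas phase that comes to 10.8 kcal/mol. The step as a whole has a reaction energy in electronic energy between the separate, relaxed molecules of the two sides at B3LYP-D3(BJ)/def2-SVP in the gas phase that comes to -31.2 kcal/mol.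

Now remove the dispersion term and keep the basis set, which leaves B3LYP/def2-SVP. This single point yields a barrier in electronic energy above the reactant at its lowest located minimum at B3LYP/def2-SVP//B3LYP-D3(BJ)/def2-SVP in the gas phase that comes to 10.8 kcal/mol. For the whole step it yields a reaction energy in electronic energy between the separate, relaxed molecules of the two sides at B3LYP/def2-SVP//B3LYP-D3(BJ)/def2-SVP in the gas phase that comes to -34.8 kcal/mol. At B3LYP-D3(BJ)/def2-SVP, in electronic energy, the D3(BJ) dispersion term moves the barrier, counted from the reactant at its lowest located minimum, by 0.1 kcal/mol, which counts as about the same.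

Next keep the dispersion term and change the basis set, which brings us to B3LYP-D3(BJ)/6-31G(d). Here the step has a barrier in electronic energy above the reactant at its lowest located minimum at B3LYP-D3(BJ)/6-31G(d)//B3LYP-D3(BJ)/def2-SVP in the gas phase that comes to 9.9 kcal/mol. The whole step comes with a reaction energy in electronic energy between the separate, relaxed molecules of the two sides at B3LYP-D3(BJ)/6-31G(d)//B3LYP-D3(BJ)/def2-SVP in the gas phase that comes to -29.7 kcal/mol. Set against B3LYP-D3(BJ)/def2-SVP, B3LYP-D3(BJ)/6-31G(d)//B3LYP-D3(BJ)/def2-SVP moves the barrier, counted from the reactant at its lowest located minimum, by 0.8 kcal/mol, which counts as about the same, both in electronic energy in the gas phase. Outside that comparison, ωB97M-V/def2-TZVP, which benchmarks usually find more accurate, gives this step a reaction energy of -36.4 kcal/mol on the same geometries. ωB97M-V/def2-TZVP also gives this step a barrier of 13.9 kcal/mol, though there it is not clearly the better level.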